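In the reaction `[cH:2]1[cH:3][n:7][n:1][cH:10][n:9]1.O=C[CH:8]=[CH2:6]>>O=C[C@H:8]1[C@@H:10]2[N:1]=[N:7][C@@H:3]([CH:2]=[N:9]2)[CH2:6]1`, the azine carbons C3 and C10 each carry one hydrogen and no other substituent, while the alkene carbon C8 carries a formyl group and one hydrogen, and C6 is a methylene end. The azine is a six-membered ring of three carbons and three nitrogens, with N1 and N7 adjacent and N9 set between C10 and C2. C3 has C2 and N7 as its ring neighbours, and C2 also carries one hydrogen. C10 stands between two ring nitrogens, N1 and N9. The formyl group on C8 is the one group other than hydrogen at the reacting atoms.

The step drawn here, read from left to right, is a Diels-Alder reaction of an azine with an alkene.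

Two bonds form. C3-C6 joins the methylene end to the azine carbon beside N7, and C10-C8 joins the carbon bearing the formyl group to the azine carbon between N1 and N9. The alkene thus spans opposite corners of the azine ring. The product is bicyclic, with C3 and C10 as bridgeheads joined by three bridges of two atoms each: N7 and N1, C2 and N9, C6 and C8. Within those bridges, N7-N1 rises to a double bond, C2-N9 rises to a double bond, and C6-C8 drops to a single bond. Around the bridgeheads, C3-N7 drops to a single bond, N1-C10 drops to a single bond, C2-C3 drops to a single bond, and C10-N9 drops to a single bond. The six atoms of the azine ring stay bonded to their ring neighbours, and every hydrogen stays on its carbon. The formyl group stays on C8, which is now a ring carbon bonded to C6 and C10, and its carbon-oxygen double bond is drawn as in the alkene. In the product, then, the carbon bearing the formyl group is bonded to the carbon flanked by two nitrogens, and the methylene carbon is bonded to the carbon that carries N7 and C2. The transition state has the s-cis shape: the non-reacting carbonyl group on C8 has its oxygen on the same side of its bond to C8 as the double bond C6-C8.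

Energies are electronic, at B3LYP-D3(BJ)/def2-SVP in the gas phase, counted from the complex of the two partners; how far a bond has come means the share made of its change in Wiberg bond order between the path's two ends. 19.9 kcal/mol is the barrier, -9.0 kcal/mol the reaction energy. The saddle point in numbers: C3-C6 2.04 Å (bond order 0.46) and C10-C8 2.23 Å (bond order 0.33). At the saddle point the two forming bonds have come 42% of their way on the mean; its class, 422 steps computed alike, has a median of 42%, with eight of ten from 39% to 45%: this step lies inside that span. Halved at the median of their reaction energies, -5.7 kcal/mol, these steps show a median of 41% at the saddle points of the more downhill half and of 44% in the other half: in this class the bonds have come less far at the saddle points of the more downhill steps; this step is of the more downhill half. Three classes, computed alike and ordered by their median reaction energies, each with that median and, behind it, the median of how far the bonds have come at its saddle points: 292 steps of the kind a [4+2] cycloaddition of an alpha-oxoketene with an alkyne to a 4H-pyran-4-one: -58.4 kcal/mol, 24%; 97 steps of the kind a [2,3]-sigmatropic rearrangement of an allylic sulfoxide or selenoxide (the Mislow-Evans type): -10.3 kcal/mol, 45%; this step's own class, 422 steps: -5.7 kcal/mol, 42%. In this step's class the bonds have come within 3 points of the class's median in eight of ten or more of the steps: so much to allow for on a next step of the class; less far the more downhill that next step is. For steps of this kind the more reliable ωB97M-V/def2-TZVP puts the reaction energy about 6 kcal/mol lower than B3LYP-D3(BJ)/def2-SVP does, which would make it about -15 kcal/mol for this step. At ωB97M-V/def2-TZVP the median reaction energy for this step's class would be about -12 kcal/mol in place of -5.7 kcal/mol. At ωB97M-V/def2-TZVP the median reaction energy for the [2,3]-sigmatropic rearrangement of an allylic sulfoxide or selenoxide would be about -1 kcal/mol in place of -10.3 kcal/mol. By experiment, the equilibrium between an allylic sulfoxide and its sulfenate usually lies on the side of the sulfoxide.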